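Start with the bonds to be made and the bonds to be reduced in order, by their atom labels, in `CC(=O)[C:9]#[N+:8][O-:3].CC[C:4]#[CH:2]>>CC[c:4]1[c:9](C(C)=O)[n:8][o:3][cH:2]1`. As drawn, from left to right, this step is a 1,3-dipolar cycloaddition of a nitrile oxide to an alkyne.

The nitrile oxide is a chain of three atoms, C9, N8 and O3. C9 is triple-bonded to N8, N8 carries the formal plus charge, and O3, singly bonded to N8, carries the formal minus charge. C9 has an acetyl group as its one substituent, which puts a ketone carbonyl directly on the carbon end of the chain. The partner is a terminal alkyne: C4 and C2 share the triple bond, C2 carries a hydrogen, and C4 carries an ethyl group. Each partner offers two reacting ends: C9 and O3 on one side, C4 and C2 on the other.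

The pairing as drawn joins carbon to carbon and oxygen to carbon. C9-C4 forms, bonding the acetyl-bearing carbon to the ethyl-bearing carbon. O3-C2 forms, tying the oxygen end of the chain to the alkyne carbon that has the hydrogen. C9-N8 drops to a double bond from the triple bond of the nitrile oxide, and C4-C2 drops to a double bond from the triple bond of the alkyne, with the double bonds of the ring written out. The product is a five-membered isoxazole ring with the formal charges gone, bearing the acetyl group on C9, the ethyl group on C4 and the hydrogen on C2. At the saddle point, the reacting atoms C9, N8, O3, C2 and C4 form a ring of five atoms.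

The geometries come from B3LYP-D3(BJ)/def2-SVP; the barriers, electronic energies in the gas phase, count from the separated molecules. This step's barrier reads 14.5 kcal/mol at B3LYP/def2-SVP and 8.6 kcal/mol at B3LYP-D3(BJ)/def2-SVP, a move by -5.9 kcal/mol. The class's own record, 107 steps computed alike: a median move of -6.7 kcal/mol, eight of ten from -8.5 kcal/mol to -5.2 kcal/mol: this step lies inside that span. A next step of this class computed alike: its barrier at B3LYP/def2-SVP plus the class's median, give or take 1.8 kcal/mol, is what to expect at B3LYP-D3(BJ)/def2-SVP: it held in eight of ten or more of these steps. Held against this step: the sum, 7.8 kcal/mol, lies 0.8 kcal/mol from the barrier at B3LYP-D3(BJ)/def2-SVP, 8.6 kcal/mol: inside the allowance.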